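Which bonds change between the labelled atoms in `COC(=O)[CH:2]=[N+:5]=[N-:7].FC(F)(F)[N:8]=[CH2:1]>>COC(=O)[C@H:2]1[N:5]=[N:7][N:8](C(F)(F)F)[CH2:1]1`, and what stands at each reacting atom?

The ring of atoms in which the bonds change has five members at the saddle point: C2, N5, N7, N8 and C1. The step drawn here, read from left to right, is a 1,3-dipolar cycloaddition of a diazo compound to an imine.

The diazo compound is `COC(=O)[CH:2]=[N+:5]=[N-:7]`. Its C2 carries one hydrogen and a methyl ester group, and the carbonyl carbon of that ester is bonded directly to C2. From C2 a chain of three atoms runs through N5 to the terminal N7. C2-N5 and N5-N7 are drawn as double bonds, N5 carries a formal positive charge and N7 a formal negative charge.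

The imine is `[CH2:1]=[N:8]C(F)(F)F`. Its C1 is a methylene end with two hydrogens, joined by a double bond to N8, and N8 carries a trifluoromethyl group.

C2-C1 forms, a new bond between the carbon end of the diazo compound and the methylene end of the imine. N7-N8 forms, a new bond between the terminal nitrogen and the imine nitrogen. Two bonds form and none breaks. C2-N5 drops to a single bond, and C1-N8 drops to a single bond. N5-N7 is drawn as a double bond on both sides of the arrow. The ester group and the trifluoromethyl group take no part in these changes as drawn.

The product, `COC(=O)[C@@H:2]1[CH2:1][N:8](C(F)(F)F)[N:7]=[N:5]1`, is an uncharged five-membered ring closed by the new bonds C2-C1 and N7-N8: C2 now bears the ester group and one hydrogen as a stereocentre, C1 its two hydrogens, N8 the trifluoromethyl group, and N5 and N7 no substituent.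

Counted from the separated molecules; in this class two molecules meet at the saddle point; all at B3LYP-D3(BJ)/def2-SVP in the gas phase, the geometries and harmonic frequencies too. Added here is the change in zero-point energy, the energy that a molecule's vibrations keep even at absolute zero. The barrier goes from 11.2 kcal/mol in electronic energy to 12.4 kcal/mol with zero-point energy: by +1.2 kcal/mol. Over 54 counted reactions of the class: a median of +1.7 kcal/mol, +1.2 kcal/mol to +2.1 kcal/mol for four in five. A margin of 0.5 kcal/mol around the electronic barrier plus 1.7 kcal/mol took in at least four in five of these reactions: keep it for a further reaction. For this reaction the sum is 12.9 kcal/mol, the computed barrier 12.4 kcal/mol: a gap of 0.5 kcal/mol, inside the margin.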